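The forecaster could see the structures and the bonds that change, and it could see no number of the calculation. The reaction as drawn is `C[C:7]#[C:5]O.C#[C:4][C:1](C)=O>>C#[C:4]/[C:7](C)=[C:5](/O)[C:1](C)=O`. Here partner A is `C#[C:4][C:1](C)=O`, which bears C1 and C4, and partner B is `C[C:7]#[C:5]O`, which bears C5 and C7. C1 is the carbonyl carbon of partner A, and C4 is the alkyne carbon joined to it. In partner B, C5 bears the hydroxyl group and C7 bears the methyl group. Two bonds form, C1-C5 and C4-C7, and C1-C4 breaks. C5-C7 is drawn triple in partner B and double in the product.

What should happen among these four carbons? The forecaster reasoned that the hydroxyl group on C5 makes C7 the nucleophilic end of partner B. It reasoned, mistakenly, that the carbonyl group makes C4 the electrophilic site of partner A, whose electrophilic sites are in fact the terminal alkyne carbon and C1. On that premise, C7 should reach for C4 first, while the acyl group on C4 should loosen and migrate toward C5. The forecaster expected C4-C7 to be the closer of the two new contacts at the transition state, and it expected C1-C5 to trail.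

What should such a step cost? The forecaster reasoned that a strong carbon-carbon sigma bond must break in a four-membered arrangement with no metal to assist. The polar match of the partners should offer only partial relief. From these two points the forecaster derived its figure for the barrier.

Where should the transition state sit? The forecaster concluded that one new bond largely made and the other still forming would make it central.

What do the new bonds look like at the saddle point? The path has a single stage, and the saddle point has a single imaginary frequency of 631i cm-1. The optimised structure has C1-C5 at 1.59 Å at the transition state, against C1-C5 at 1.50 Å at the product end of the path. The blind forecast of 2.30 Å for C1-C5 at the transition state came out 0.71 Å too long. The other new bond comes out with C4-C7 at 2.04 Å, against C4-C7 at 1.42 Å at the product end of the path. The blind forecast of 1.95 Å for C4-C7 at the transition state came out 0.09 Å too short, which counts as a hit. But the guess that C4-C7 would be the closer contact, with C1-C5 trailing, did not hold. The remaining bond of the ring stands at C1-C4 at 1.59 Å, with C1-C4 at 1.45 Å at the reactant end of the path. In the motion across the saddle point, of the stretching of the three forming and breaking bonds in the imaginary mode, C4-C7 makes up 73%.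

How high is the climb to this structure? What follows is electronic energy at ωB97M-V/def2-TZVP on geometries from B3LYP-D3(BJ)/def2-SVP in the gas phase wherever nothing else is named, with each barrier counted from the complex of the two partners. On the geometries optimised at B3LYP-D3(BJ)/def2-SVP, the saddle point's and those of the minima on both sides, the barrier in electronic energy above the complex of the two partners in the gas phase comes to 54.9 kcal/mol at B3LYP-D3(BJ)/def2-SVP, 59.1 kcal/mol at M06-2X/def2-TZVP and 56.7 kcal/mol at ωB97M-V/def2-TZVP. The blind forecast of 44.0 kcal/mol for the barrier in electronic energy above the complex of the two partners at ωB97M-V/def2-TZVP//B3LYP-D3(BJ)/def2-SVP in the gas phase came out 12.7 kcal/mol too low. The step as a whole carries a reaction energy in electronic energy between the minima at the two ends of the path at ωB97M-V/def2-TZVP//B3LYP-D3(BJ)/def2-SVP in the gas phase that comes to -50.7 kcal/mol.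

Which frontier orbitals face each other across the partners? The calculation has the HOMO of partner B at -6.3 eV at B3LYP-D3(BJ)/def2-SVP and the LUMO of partner A at -1.9 eV at B3LYP-D3(BJ)/def2-SVP. The gap from the HOMO of partner B to the LUMO of partner A at B3LYP-D3(BJ)/def2-SVP, 4.4 eV, is smaller than the gap from the HOMO of partner A to the LUMO of partner B at B3LYP-D3(BJ)/def2-SVP, 8.2 eV.

How much charge has passed between the two molecules, and how far have the bonds come? By bond order is meant the Wiberg bond order in the IAO basis, by charge the IAO charge, at B3LYP-D3(BJ)/def2-SVP. At the saddle point, partner B has given up 0.27 e of charge at the transition state, and partner A has taken up 0.27 e of charge at the transition state. The computed structure carries a C1-C5 bond order of 0.76 at the transition state, a C4-C7 bond order of 0.33 and a C1-C4 bond order of 0.80. C1-C5 has covered 74% of the way to its product bond order, and C4-C7 has covered 29% of the way to its product bond order. C1-C4 has covered 24% of the way to its product bond order. At the transition state, C1-C5 is further along than C4-C7, and at the transition state, C1-C4 is less advanced than C1-C5. On average the three forming and breaking bonds stand at 43% of their change in bond order at the transition state, and the saddle point has a synchronicity of 0.63 at the transition state. As to the position of the saddle point along the path, the blind forecast that the transition state would be central holds: this is a central transition state.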